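What do the drawn structures alone tell us? To fix names, partner A is `[CH:9]#[N+:2][CH2-:3]`, which bears N2, C3 and C9, and partner B is `[CH2:6]=[C:4](C)S(C)(=O)=O`, which bears C4 and C6. In partner A the nitrogen N2 carries a formal positive charge and sits between C9, a carbon with one hydrogen, and C3, a methylene carbon with a formal negative charge. In partner B, C6 is a terminal methylene carbon, while C4 carries a methyl group and a methylsulfonyl group. The product is a five-membered ring. To close it, C9-C6 forms and C3-C4 forms, and C4 ends up with four carbon or sulfur neighbours.

What would one expect from that? The forecaster reasoned that the ylide and the sulfonyl alkene pair well electronically, so the intrinsic barrier should be low. It reasoned further that C4 should be the less electrophilic and less accessible alkene carbon, so this orientation should cost extra energy. The forecaster expected the bond to C4 to be resisted by its methyl and sulfonyl groups, and it expected C9 to come closer to the exposed C6. The forecaster concluded that C9-C6 should be the more developed bond at the saddle point.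

How long are the two contacts at the saddle point? The optimised structure has 2.31 Å for C9-C6 and 2.66 Å for C3-C4 at the transition state. On the bond to the methylene end of partner B, the forecast of 2.20 Å for C9-C6 came out 0.11 Å too short, which counts as a hit. The forecast of 2.42 Å for C3-C4 came out 0.24 Å too short.

How far has each bond come? A definition is needed here: the bond orders are of Wiberg's kind, in the IAO basis, at B3LYP-D3(BJ)/def2-SVP. By that yardstick, C9-C6 stands at 26% of its change in bond order at the transition state, and C3-C4 stands at 17% of its change in bond order. As to which of the two is further, the blind forecast that C9-C6 would be further along than C3-C4 at the transition state has the numbers leaning in its favour: they put C9-C6 ahead, though not by enough on every measure for a firm call. Where between the two ends does the saddle point lie? In the calculation, this is an early transition state.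

How high is the saddle point? The convention comes before any value: energies are given in electronic energy at ωB97M-V/def2-TZVP//B3LYP-D3(BJ)/def2-SVP in the gas phase, unless something else is named, and a barrier is counted from the separated molecules. Computed that way, the step has a barrier of -0.3 kcal/mol in electronic energy above the separated molecules at ωB97M-V/def2-TZVP//B3LYP-D3(BJ)/def2-SVP in the gas phase. For the height, the blind forecast of 11.0 kcal/mol for the barrier in electronic energy above the separated molecules at ωB97M-V/def2-TZVP//B3LYP-D3(BJ)/def2-SVP in the gas phase came out 11.3 kcal/mol too high.

What does bending each molecule into shape cost, and what comes back? According to the decomposition, the 7.5 kcal/mol of electronic energy to distort partner A, the 5.5 kcal/mol of electronic energy to distort partner B and the electronic interaction energy of -18.1 kcal/mol between them add up to the barrier of -5.1 kcal/mol in electronic energy above the separated molecules at B3LYP-D3(BJ)/def2-SVP in the gas phase.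

Where does the step end? Ring closure comes with a reaction energy in electronic energy between the separate, relaxed molecules of the two sides at ωB97M-V/def2-TZVP//B3LYP-D3(BJ)/def2-SVP in the gas phase that comes to -78.4 kcal/mol.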